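In `C=C[C:6]#[N+:3][O-:2].CC(C)(Br)[CH:9]=[O:1]>>C=C[C:6]1=[N:3][O:2][C@H:9](C(C)(C)Br)[O:1]1`, the bonds to be made are C6-O1 and O2-C9. As drawn, from left to right, this step is a 1,3-dipolar cycloaddition of a nitrile oxide to a carbonyl group.

What is the nitrile oxide here? It is `C=C[C:6]#[N+:3][O-:2]`, a chain of C6, N3 and O2. C6 is triple-bonded to N3, N3 carries the formal positive charge and O2 the formal negative charge. The other neighbour of C6 is a vinyl group, which ends in a methylene.

What is its partner? It is `CC(C)(Br)[CH:9]=[O:1]`, an aldehyde. C9 is the carbonyl carbon, double-bonded to O1. It bears one hydrogen and a carbon that holds two methyl groups and a bromine atom.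

Which atom is bonded to which? The new bond C6-O1 links the carbon end of the nitrile oxide to the oxygen of the carbonyl group. The new bond O2-C9 links the oxygen end of the nitrile oxide to the carbonyl carbon.

What becomes of the bonds already there? C6-N3 drops to a double bond, and O1-C9 drops to a single bond. N3-O2 is drawn as a single bond on both sides. No bond breaks outright, and as drawn, the vinyl group and the carbon-bromine bond stay as they are.

What is new in the product? `C=C[C:6]1=[N:3][O:2][C@H:9](C(C)(C)Br)[O:1]1` holds a ring of five atoms: C6, N3, O2, C9 and O1. C6 now bears O1 in place of its third bond to N3. C9 now bears two ring oxygens and is drawn as a stereocentre. The formal charges on N3 and O2 are gone.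

Barriers from the separated molecules, in electronic energy, in the gas phase, on geometries optimised at B3LYP-D3(BJ)/def2-SVP. +2.4 kcal/mol: by so much this step's barrier moves from B3LYP-D3(BJ)/def2-SVP, 6.3 kcal/mol, to ωB97M-V/def2-TZVP, 8.7 kcal/mol. That move has a median of +2.2 kcal/mol in its class (47 steps computed alike) and runs from +1.5 kcal/mol to +3.0 kcal/mol in eight of ten: this step lies inside that span. What to allow for on a next step of this class computed alike: 0.8 kcal/mol around the barrier at B3LYP-D3(BJ)/def2-SVP with the class's median added, as in eight of ten or more of these steps. On this step itself 6.3 kcal/mol with the median added gives 8.5 kcal/mol, 0.2 kcal/mol from the 8.7 kcal/mol at ωB97M-V/def2-TZVP: within that allowance; without the median added the miss is 2.4 kcal/mol; this step is itself among the 47 steps counted.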